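Student: Which bonds change in this nitrile ylide, and what is the barrier of the step?

Tutor: Start from the drawing, `C[C:3]([CH3:4])=[CH:9][CH-:1][N+:10]#[C:2]c1ccc(Cl)cc1>>C[C:3](=[CH2:4])/[CH:9]=[CH:1]\[N:10]=[CH:2]\c1ccc(Cl)cc1`. The nitrile carbon C2 bears a para-chlorophenyl ring and has a triple bond to N10, which carries the formal positive charge. On the other side of N10 stands C1, with one hydrogen and the formal negative charge. C1 is joined to C9, and C9, with its own hydrogen, has a double bond to C3. C3 bears two methyl groups; C4 is one of them, and H4 is one of its three hydrogens. As drawn, from left to right, this step is a [1,6] shift of hydrogen from a methyl group, cis to the dipole on the far carbon of the vinyl group, to the nitrile carbon of a C-vinyl nitrile ylide, giving a 2-azatriene. H4-C4 breaks and H4-C2 forms in the same step. C4-C3 rises to a double bond, C3-C9 drops to a single bond and C9-C1 rises to a double bond. In the neutral product, C4 is a methylene end on C3, and C2 bears the former H4 and the ring and has a double bond to N10. The two barriers told here count from the reactant at its lowest located minimum; in this class one molecule passes through the saddle point; all at B3LYP-D3(BJ)/def2-SVP in the gas phase, the geometries and harmonic frequencies too. At absolute zero the vibrations still hold energy, the zero-point energy; its change up to the saddle point corrects the electronic barrier. With zero-point energy the barrier of this step reads 10.3 kcal/mol, in electronic energy 12.5 kcal/mol: they differ by the correction, -2.2 kcal/mol. In the 166 steps counted for this class the median correction is -2.2 kcal/mol, four in five from -2.5 kcal/mol to -2.0 kcal/mol; this step's correction lies inside that range. The rule to carry over: electronic barrier less 2.2 kcal/mol gives the barrier with zero-point energy, within 0.3 kcal/mol for at least four in five counted steps. Here: 10.3 kcal/mol with the median correction, 10.3 kcal/mol by the calculation: 0.0 kcal/mol apart, inside the margin.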